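In `C[CH2:7][OH:9].C/[N:6]=[CH:3]/c1ccccc1Cl>>C[CH:7]=[O:9].C[NH:6][CH2:3]c1ccccc1Cl`, the bonds to make are H7-C3 and H9-N6, and the bonds to break are H7-C7 and O9-H9. As drawn, from left to right, this step is an uncatalysed transfer of two hydrogens from an alcohol to an imine.

Where do the two hydrogens start, and where do they end? In the alcohol `C[CH2:7][OH:9]`, H7 stands on C7 and H9 on O9. In the imine `C/[N:6]=[CH:3]/c1ccccc1Cl`, C3 carries the benzene ring, with its chlorine on the neighbouring ring carbon, and N6 carries a methyl group. H7 goes to C3 and H9 goes to N6.

What becomes of the heavy atoms they leave and reach? C7-O9 rises to a double bond, and C3-N6 drops to a single bond. The alcohol ends as the aldehyde `CC=O`, the imine as the amine `CNCc1ccccc1Cl`.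

Where do the structures for the energies come from? The saddle point and the minima on both sides were optimised at B3LYP-D3(BJ)/def2-SVP, and every other level is a single point on those geometries. Unless the sentence names something else, read every energy as electronic energy at B3LYP-D3(BJ)/def2-SVP in the gas phase and every barrier as measured from the separated molecules.

What does a change to M06-2X/6-311+G(d,p) do to the barrier? In electronic energy in the gas phase, the change from B3LYP-D3(BJ)/def2-SVP to M06-2X/6-311+G(d,p)//B3LYP-D3(BJ)/def2-SVP raises the barrier, counted from the separated molecules, by 9.8 kcal/mol.

And a change to ωB97X-D/6-311+G(d,p)? In electronic energy in the gas phase, the change from B3LYP-D3(BJ)/def2-SVP to ωB97X-D/6-311+G(d,p)//B3LYP-D3(BJ)/def2-SVP raises the barrier, counted from the separated molecules, by 7.8 kcal/mol.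

How high, then, does the saddle point stand at each level? The calculation finds a barrier of 17.5 kcal/mol at B3LYP-D3(BJ)/def2-SVP in the gas phase, in electronic energy, above the separated molecules. The first single point yields a barrier of 27.3 kcal/mol at M06-2X/6-311+G(d,p)//B3LYP-D3(BJ)/def2-SVP in the gas phase, in electronic energy, above the separated molecules. The second yields a barrier of 25.3 kcal/mol at ωB97X-D/6-311+G(d,p)//B3LYP-D3(BJ)/def2-SVP in the gas phase, in electronic energy, above the separated molecules.

Now the two ends of the step, the aldehyde and the amine against the alcohol and the imine: what lies between them? The optimisation arrives at a reaction energy of -3.7 kcal/mol at B3LYP-D3(BJ)/def2-SVP in the gas phase, in electronic energy, between the separate, relaxed molecules of the two sides. The first single point brings a reaction energy of -2.8 kcal/mol at M06-2X/6-311+G(d,p)//B3LYP-D3(BJ)/def2-SVP in the gas phase, in electronic energy, between the separate, relaxed molecules of the two sides. The second brings a reaction energy of -4.6 kcal/mol at ωB97X-D/6-311+G(d,p)//B3LYP-D3(BJ)/def2-SVP in the gas phase, in electronic energy, between the separate, relaxed molecules of the two sides.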